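Student: What changes, atom by atom, when this imidate becomes the amide?

Tutor: Look at the groups on the reacting atoms in the drawing: `COc1cccc([C@@H:5]([CH:8]=[CH2:2])[O:3][C:6](C(Cl)(Cl)Cl)=[NH:7])c1>>COc1cccc(/[CH:5]=[CH:8]/[CH2:2][NH:7][C:6](C(Cl)(Cl)Cl)=[O:3])c1`. As drawn, from left to right, this step is a [3,3]-sigmatropic rearrangement of an allylic imidate to an amide (the Overman type).

The left side is one molecule. C5 bears one hydrogen, a benzene ring with a methoxy group meta to C5, the vinyl group made of C8 and C2, and the oxygen O3. O3 is joined to C6, which carries a trichloromethyl group and is double-bonded to the nitrogen N7. N7 holds one hydrogen, and C2 is a methylene end with two hydrogens.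

The right side is also one molecule, an amide. Here C6 carries the trichloromethyl group and O3 is its carbonyl oxygen. N7 has one hydrogen and the methylene C2 as neighbours. C5 and C8 are the two carbons of an alkene drawn trans, with the benzene ring on C5. The stereocentre drawn at C5 on the left is absent on the right.

Between the two sides, N7-C2 forms and O3-C5 breaks. C6-O3 rises to a double bond, and N7-C6 drops to a single bond. C5-C8 rises to a double bond, and C8-C2 drops to a single bond.

One set of geometries, optimised at B3LYP-D3(BJ)/def2-SVP, serves both levels; electronic energies in the gas phase are used throughout; by reaction energy is meant the difference between the reactant and the product, each at its lowest located minimum.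

For this step the calculation gives a reaction energy of -21.9 kcal/mol at B3LYP-D3(BJ)/def2-SVP and of -21.0 kcal/mol at B3LYP-D3(BJ)/def2-TZVP: the reaction energy shifts by +0.9 kcal/mol.

Among the 279 steps counted for this class, the same change of level shifts the reaction energy by +1.6 kcal/mol in the median, by +0.6 kcal/mol to +2.5 kcal/mol in eight of ten; this step, one of those counted, lies inside that span.

As to a further step of the class, add 1.6 kcal/mol to the value at B3LYP-D3(BJ)/def2-SVP, and the result estimates its reaction energy at B3LYP-D3(BJ)/def2-TZVP, give or take 1.0 kcal/mol (how far the span above reaches from its median); the margin is on the shift between the two levels alone, not on how accurate either level is.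

For this step the rule yields -21.9 kcal/mol plus 1.6 kcal/mol, that is -20.3 kcal/mol, where B3LYP-D3(BJ)/def2-TZVP gives -21.0 kcal/mol, a gap of 0.7 kcal/mol, inside the margin.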